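Question: for the loss of dihydrogen from one ring carbon in `C1OC12C[O:4][CH2:1]2>>C1O[C@@]12C[O+:4]=[C-:1]2.[H][H]`, how high is the barrier, and what does the transition state look like?

The forecaster could see the drawn structures, the list of bonds that change, and the level and medium that were asked for. It could see no energy, no length and no bond order from the calculation.

The structures themselves say this. The reactant `[CH2:1]1[O:4]CC12CO2` holds two rings that share one spiro carbon. C1 is a ring methylene carbon bonded to the ring oxygen O4, and it carries the two hydrogens H1a and H1b. In the step C1-H1a breaks, C1-H1b breaks, and H1a-H1b forms, so the hydrogen molecule `[H][H]` leaves and C1 stays in `[C-:1]1=[O+:4]C[C@]12CO2` with two neighbours only. The three reacting atoms C1, H1a and H1b make up a ring of three atoms at the transition state.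

The forecaster reasoned that two strong bonds to hydrogen would be given up while only one new bond would be gained. It expected the divalent carbon to be compensated only in part by donation from a lone pair on O4. The forecaster argued that the neighbouring oxygen and the small ring should help somewhat, and that this help would take only a limited amount off the barrier. On the geometry, the forecaster pictured the two hydrogens departing unequally. It guessed that C1-H1b would be the more stretched of the two bonds to carbon, and that H1a and H1b would already stand at a distance only slightly beyond that of the free hydrogen molecule. The forecaster concluded that a costly step of this kind should have a transition state lying toward the product side.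

Now the calculation, geometry before energy. At the reactant end it gives C1-H1a measuring 1.11 Å at the reactant end of the path and C1-H1b measuring 1.10 Å. The saddle point shows H1a-H1b at 0.96 Å and C1-H1a at 1.27 Å and C1-H1b at 1.86 Å at the transition state. For comparison, the free molecule at the end has H1a-H1b measuring 0.76 Å at the product end of the path. As for the course of the path, the path has a single stage.

How far have the bonds changed at that point? A word on definitions: bond orders are Wiberg bond orders in the IAO basis and charges are IAO charges, at B3LYP-D3(BJ)/def2-SVP. The calculation gives a bond order of 0.56 for C1-H1a at the transition state, a bond order of 0.47 for C1-H1b and a bond order of 0.39 for H1a-H1b. The bond to oxygen shows a bond order of 1.22 for O4-C1. Over the whole set, on average the three forming and breaking bonds stand at 44% of their change in bond order.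

The energies need a convention: the level is ωB97M-V/def2-TZVP//B3LYP-D3(BJ)/def2-SVP in the gas phase and the energies are given in electronic energy, unless something else is named; a barrier is counted from the minimum at the reactant end of the path. The calculation gives a barrier of 92.6 kcal/mol in electronic energy above the minimum at the reactant end of the path at ωB97M-V/def2-TZVP//B3LYP-D3(BJ)/def2-SVP in the gas phase. Across the whole step it gives a reaction energy of 74.9 kcal/mol in electronic energy between the minima at the two ends of the path at ωB97M-V/def2-TZVP//B3LYP-D3(BJ)/def2-SVP in the gas phase.

The verdicts come guess by guess. On the height of the climb, the blind forecast of 92.0 kcal/mol for the barrier in electronic energy above the minimum at the reactant end of the path at ωB97M-V/def2-TZVP//B3LYP-D3(BJ)/def2-SVP in the gas phase came out 0.6 kcal/mol too low, which counts as a hit. On the distance between the two hydrogens, the blind forecast of 1.02 Å for H1a-H1b at the transition state came out 0.06 Å too long, which counts as a hit. On the stretched bond to carbon, the forecast of 1.62 Å for C1-H1b came out 0.24 Å too short. On the place of the saddle point along the path, the blind forecast that the transition state would be late does not hold: the transition state is central.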